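`[Pd:5]<-1([c:2]2ccc(c(c2)-n2nc(-c3c(C(F)(F)F)cccc3)nc2O)O)([Br:3])(<-[P:4](C)(c2ccccc2)C)<-[CH:6](C(=O)OC)=[CH2:1]1`

A: The organic partner is an aryl ring bound to Pd5 through C2, and here it is with the product of the step: `[Pd:5]<-1([c:2]2ccc(c(c2)-n2nc(-c3c(C(F)(F)F)cccc3)nc2O)O)([Br:3])(<-[P:4](C)(c2ccccc2)C)<-[CH:6](C(=O)OC)=[CH2:1]1>>[Pd:5]<-12(<-[c:2]3([CH2:1][C@@H:6]2C(=O)OC)ccc(c(-n2nc(-c4c(C(F)(F)F)cccc4)nc2O)[cH]31)O)(<-[P:4](C)(C)c1ccccc1)[Br:3]`.

B: What happens to that ring?

A: The step is the shift of an aryl carbon from palladium to a bound alkene.

B: Read the two organic ligands for me.

A: C2 belongs to a benzene ring. The carbon para to C2 carries a hydroxyl group, and the ring carbon next to that one carries a triazole, joined through nitrogen. The triazole bears its own hydroxyl group and a phenyl ring with a trifluoromethyl group ortho to the link. The alkene is methyl acrylate, held side-on by Pd5 through C6 and C1, with the ester on C6.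

B: And the shapes and energies we are reading?

A: The neural network potential OrbMol v2 supplied both energies and geometries.

B: What else sits on the metal?

A: In the starting complex Pd5 holds dimethylphenylphosphine and bromide.

B: Which bonds change?

A: As drawn, C2-C1 forms, Pd5-C1 breaks, Pd5-C2 loosens, C6-C1 drops from a double to a single bond and Pd5-C6 goes from a dative to a single bond.

B: The drawing leaves the layout around Pd5 open. Which ligands lie across from each other?

A: On Pd5, C2 lies opposite Br3 at the start and C6 opposite P4 at the end; forms with the ligands rearranged were not examined.

B: How does the alkene lie?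

A: At the start the alkene already lies near the plane of the other ligands, and the cost of turning it from an upright form is not counted.

B: Where does the aryl ring go?

A: At the end the ring that moved is held side-on by Pd5, through C2 and a neighbouring carbon, drawn as two arrows.

B: Take me through the shape. How far apart are C2 and C1?

A: At the top C2-C1 measures 2.00 Å; it is 2.67 Å at the outset and 1.52 Å at the finish. C6-C1 is 1.42 Å at the top, against 1.35 Å at the outset and 1.52 Å at the finish.

B: What about the aryl carbon on the metal?

A: At the outset Pd5-C2 is 2.02 Å, at the top 2.10 Å.

B: And the two alkene carbons on Pd5?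

A: Pd5-C1 passes from 2.35 Å through 2.34 Å at the top to 2.70 Å. Pd5-C6 is 2.14 Å at the top and 2.07 Å at the finish.

B: What do the phosphine and the bromide do?

A: Pd5-P4 is 2.27 Å at the outset, 2.31 Å at the top and 2.40 Å at the finish. At the outset Pd5-Br3 is 2.53 Å, at the top 2.47 Å, at the finish 2.44 Å.

B: Now the energies.

A: OrbMol v2 was fitted to ωB97M-V/def2-TZVPD; a small network taught at this level on like steps corrected the electronic energies.

B: What does the step cost?

A: Numbers mean gas-phase electronic energy, measured from the starting form, unless noted.

B: Give me the figure.

A: The step has a 9.4 kcal/mol barrier in electronic energy.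

B: How many conformers lie behind it?

A: The barrier is that of a single initial conformer.

B: What does the free energy say?

A: The thermal terms come from the potential without the correction.

B: And the figure there?

A: The step carries 10.3 kcal/mol as the free energy of activation at 298 K and one atmosphere (low modes after Grimme).

B: Where does it end?

A: Counted from the start, the final form is 15.1 kcal/mol lower in electronic energy. In free energy at 298 K, the end minus the start is -14.0 kcal/mol.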